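The drawn structures are these: `OC[C@@H]1[C@@H](O)[C@H]([C@@]([CH:5]=[CH2:9])(O1)c1n2c(cc1)c(N)ncn2)O.[N+:8](#[C:6]C1CCCCC1)[O-:7]>>C1C([C:6]2=[N:8][O:7][C@@H:5]([C@@]3([C@@H]([C@H](O)[C@@H](CO)O3)O)c3ccc4c(ncnn43)N)[CH2:9]2)CCCC1`. On the left, the substrate carries a terminal vinyl group, with C5 double-bonded to C9. C5 stands on a sugar ring carbon that also bears the ring oxygen and the fused heteroaromatic group. The cyclohexyl nitrile oxide has C6 on the cyclohexyl ring and triple-bonded to N8, with O7 on N8. N8 bears the positive formal charge and O7 the negative one. On the right, C9-C6 and C5-O7 are new bonds, C9-C5 is drawn single and C6-N8 is drawn double. In the product, C5, C9, C6, N8 and O7 make up a new ring. Read left to right, the step is a cycloaddition of a nitrile oxide to a terminal alkene.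

What would one expect from these structures? The forecaster had the drawings, the bonds that change, the method and the questions, but no number. The forecaster reasoned that both new bonds would form in one step and at unequal rates. The forecaster expected C6 to attack the open terminal carbon C9. It thought that C6 would carry a large frontier orbital coefficient. The forecaster reasoned that the quaternary sugar carbon would impede the approach of O7 to C5. The forecaster concluded that the C5-O7 contact should stay long and that C9-C6 should be the tighter contact.

How high should the barrier be? The forecaster judged the simplest alkene case to be the yardstick. It reasoned that the oxygen on the adjacent carbon would have only a mild effect. The quaternary centre was expected to add some cost. The forecaster argued that in the gas phase dispersion contact with the cyclohexyl group should help. The forecaster concluded that attractive contacts should slightly outweigh that cost and should place the barrier a little under the simplest alkene case.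

How high is the climb in the calculation? Barriers count from the separate molecules, as gas-phase electronic energy. Geometries and energies are those of a neural network potential, OrbMol v2. The potential approximates ωB97M-V/def2-TZVPD. Geometries and energies both include a correction from a small network taught on related steps at the potential's target DFT level. The computed climb comes out as a barrier of 11.4 kcal/mol. The blind forecast of 11.0 kcal/mol for the barrier lies 0.4 kcal/mol under the calculated value. One initial conformer lies behind the barrier.

What does the step give for the two sides as a whole? The calculation returns an energy change of -54.6 kcal/mol between the separated, relaxed molecules of both sides.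

How far have the bonds changed at the saddle point? GFN2-xTB gave the Wiberg bond orders and the charges. The new bonds carry a C9-C6 bond order of 0.29 in the transition state and a C5-O7 bond order of 0.18. Beside these stand a C9-C5 bond order of 1.68, a C6-N8 bond order of 2.09 and an N8-O7 bond order of 1.35.

What are the distances between the atoms that bond? For the carbon-carbon contact, the optimised structures have C9-C6 measuring 1.50 Å at the product end and C9-C6 measuring 2.12 Å at the saddle point. The forecast of 2.21 Å for C9-C6 is 0.09 Å longer than the calculated value.

The carbon-oxygen contact remains. Here the computed structures have C5-O7 of length 1.44 Å at the product end of the path and C5-O7 measuring 2.35 Å at the saddle. The forecast of 2.40 Å for C5-O7 is 0.05 Å longer than the calculated value.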